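Which bonds have to change in `COC(OC)[C:5]([N-:6][N+:8]#[C:4]C)=[C:9](C)[CH3:7]>>COC(OC)/[C:5](=[N:6]/[N:8]=[CH:4]/C)[C:9](C)=[CH2:7]`?

Start with the two that the drawing marks: H7-C4 forms and H7-C7 breaks. H7 begins on C7, a methyl carbon on C9, and it ends on C4, the nitrile carbon, which carries a methyl group of its own.

Now read the atoms between them. C9 is double-bonded to C5, C5 carries N6 and the carbon with the two methoxy groups, N6 is joined to N8, and N8 is triple-bonded to C4. Walk from C7 through C9, C5, N6 and N8 to C4 and you have a chain of six atoms. Neither N6 nor N8 gains or loses a hydrogen in the drawing.

The drawn product `[CH2:7]=[C:9](C)/[C:5](=[N:6]\[N:8]=[CH:4]\C)C(OC)OC` has a new arrangement of multiple bonds along that chain. C7-C9 rises to a double bond, C9-C5 drops to a single bond, C5-N6 rises to a double bond, and N8-C4 drops from a triple to a double bond. C9 now carries C7 as a methylene end, and C4 holds the former H7 beside its methyl group. The other methyl group on C9 and the two methoxy groups keep their bonds in the drawing.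

The step drawn here, read from left to right, is a [1,6] shift of hydrogen from a methyl group, cis to the dipole on the far carbon of the vinyl group, to the nitrile carbon of an N-vinyl nitrile imine, giving an azine.

This shift is one of two rival steps of this nitrile imine, and this calculation does not show it to beat the other, ring closure to a 4H-pyrazole.

Before we walk the path, a word on the numbers: here the level is B3LYP-D3(BJ)/def2-SVP in the gas phase, energies are told in electronic energy and a barrier is measured from the minimum at the reactant end of the path, save where something else is named. For the bonds, bond orders are Wiberg bond orders in the IAO basis.

Now follow H7 along the path, with C4 and C7 as the atoms to watch. 1% into the stretch of the path in which the bonds change, the electronic energy at B3LYP-D3(BJ)/def2-SVP in the gas phase stands at 9.4 kcal/mol above the minimum at the reactant end of the path; H7-C4 is 2.03 Å long (bond order 0.05), H7-C7 is 1.11 Å long (0.90).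

How high is the top of the climb? The calculation finds an 18.6 kcal/mol barrier at B3LYP-D3(BJ)/def2-SVP in the gas phase, in electronic energy, above the minimum at the reactant end of the path. Beside it stands a 21.7 kcal/mol barrier at ωB97M-V/def2-TZVP//B3LYP-D3(BJ)/def2-SVP in the gas phase, in electronic energy, above the minimum at the reactant end of the path.

Where does the transition state lie? 51% of the stretch of the path in which the bonds change lies before the transition state.

How long are H7-C4 and H7-C7 there? 51% into the stretch of the path in which the bonds change, the electronic energy at B3LYP-D3(BJ)/def2-SVP in the gas phase stands at 18.6 kcal/mol above the minimum at the reactant end of the path; H7-C4 is 1.42 Å long (bond order 0.40), H7-C7 is 1.32 Å long (0.53).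

How far have these two bonds moved at the transition state, in bond order? The two forming and breaking bonds have made 43% of their change in bond order at the transition state, on average: by that measure (under 40% early, over 60% late) it is central; where it lies on the way, in per cent of the stretch, is another measure. The path has a single stage.

Then look at H7 once more, beyond the transition state, beside C4 and C7. 98% into the stretch of the path in which the bonds change, the electronic energy at B3LYP-D3(BJ)/def2-SVP in the gas phase stands at 1.5 kcal/mol above the minimum at the reactant end of the path; H7-C4 is 1.10 Å long (bond order 0.87), H7-C7 is 2.01 Å long (0.04). The path goes on beyond the point at 98% of that stretch: the energy there is still 24.7 kcal/mol above the minimum at the product end of the path. The whole step carries a reaction energy of -23.2 kcal/mol at B3LYP-D3(BJ)/def2-SVP in the gas phase, in electronic energy, between the minima at the two ends of the path.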